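`CCC(=O)[C:6](/[CH:4]=[N:2]/C)=[CH:9]/[O:5][C:3](C)=O`

I read the drawing first. N2 carries a methyl group and is double-bonded to C4. C4 sits on C6. C6 carries a ketone carbonyl with an ethyl group, and it is double-bonded to C9. C9 carries O5, and O5 carries C3. C3 is the carbonyl carbon of an acetyl group, so O5 and C3 belong to an ester. The whole step is `CCC(=O)[C:6](/[CH:4]=[N:2]/C)=[CH:9]/[O:5][C:3](C)=O>>CCC(=O)/[C:6](=[CH:4]/[N:2](C)[C:3](C)=O)[CH:9]=[O:5]`. I compare the two sides. N2-C3 forms and O5-C3 breaks. The acetyl group now stands on N2, and O5 has become an aldehyde oxygen on C9. Along the chain, N2-C4 drops to a single bond, C4-C6 rises to a double bond, C6-C9 drops to a single bond and C9-O5 rises to a double bond. The step drawn here, read from left to right, is a 1,5-shift of an acyl group from oxygen to nitrogen.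

What should this cost? One would expect the nitrogen of a neutral imine to be only a moderate nucleophile. One would expect the ester carbonyl to be only a moderate electrophile. The forecaster reasoned that the attack of N2 on C3 would be the demanding part. Once that attack had begun, O5-C3 should let go readily. The forecaster expected N2-C3 to change before O5-C3. It expected the breaking of O5-C3 to come in a later phase behind the saddle point. The forecaster pictured a path in two stages with the saddle point central between the ends. The forecaster guessed a figure for the barrier as well.

Now I walk the path. I fix my terms first: the level is B3LYP-D3(BJ)/def2-SVP in the gas phase and the energies are given in electronic energy, unless something else is named; a barrier is counted from the minimum at the reactant end of the path. The bond orders are of Wiberg's kind, in the IAO basis and the charges are IAO charges. My two bonds to watch are N2-C3 and O5-C3.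

Where does the transition state lie? The transition state comes at 45% of the stretch of the path in which the bonds change. On the position of the saddle point, the blind forecast that the transition state would be central does not hold: the two forming and breaking bonds have made 38% of their change in bond order at the transition state, on average: by that measure (under 40% early, over 60% late) it is early; where it lies on the way, in per cent of the stretch, is another measure.

How high is that point? The calculation gives a barrier in electronic energy above the minimum at the reactant end of the path at ωB97M-V/def2-TZVP//B3LYP-D3(BJ)/def2-SVP in the gas phase that comes to 7.1 kcal/mol. Beside it stands a barrier in electronic energy above the minimum at the reactant end of the path at B3LYP-D3(BJ)/def2-SVP in the gas phase that comes to 4.5 kcal/mol. The blind forecast of 28.0 kcal/mol for the barrier in electronic energy above the minimum at the reactant end of the path at B3LYP-D3(BJ)/def2-SVP in the gas phase was 23.5 kcal/mol too high.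

C3 is my next stop. 50% into the stretch of the path in which the bonds change, the electronic energy at B3LYP-D3(BJ)/def2-SVP in the gas phase stands at 4.2 kcal/mol above the minimum at the reactant end of the path; N2-C3 is 1.83 Å long (bond order 0.50), O5-C3 is 1.62 Å long (0.59).

Do N2-C3 and O5-C3 change together or one after the other? N2-C3 is half changed at 49% of the stretch of the path in which the bonds change, and O5-C3 is half changed at 57% of that stretch. The blind forecast that N2-C3 would change before O5-C3 along the path has the numbers leaning for it: they put N2-C3 ahead, though not by enough on every measure for a firm call.

Regarding the shape of the path, the forecast that the path would run in two stages does not hold: the path has a single stage.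

I turn to C3 one more time, with N2 and O5 beside it. 99% into the stretch of the path in which the bonds change, the electronic energy at B3LYP-D3(BJ)/def2-SVP in the gas phase stands at 7.0 kcal/mol below the minimum at the reactant end of the path; N2-C3 is 1.49 Å long (bond order 0.87), O5-C3 is 2.31 Å long (0.09). The calculation puts the step at a reaction energy in electronic energy between the minima at the two ends of the path at B3LYP-D3(BJ)/def2-SVP in the gas phase that comes to -7.6 kcal/mol.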